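`FC(F)[C:8]1=[C:6](Cl)[C:10](=[O:2])[C:1](=[O:4])[O:9]1`

You have two bonds to break, O9-C1 and C1-C10, and a set of bonds to rebuild around them, O9-C8, C1-O4, C10-C6 and C6-C8; here is the reaction as drawn, with labels on the reacting atoms: `FC(F)[C:8]1=[C:6](Cl)[C:10](=[O:2])[C:1](=[O:4])[O:9]1>>[O+:4]#[C-:1].FC(F)[C:8](=[O:9])[C:6](Cl)=[C:10]=[O:2]`. As drawn, from left to right, this step is a loss of carbon monoxide from a furan-2,3-dione to an alpha-oxoketene.

What are you looking at? The reactant, `[O:4]=[C:1]1[O:9][C:8](C(F)F)=[C:6](Cl)[C:10]1=[O:2]`, is a five-membered ring with one oxygen among its atoms. Walk round it with the labels. O9 is the ring oxygen, bonded to C1 and to C8. C1 carries O4 as a carbonyl oxygen and is also bonded to C10. C10 carries O2 as a carbonyl oxygen in the same way and is bonded to C6. C6 and C8 share the carbon-carbon double bond of the ring, and C8 closes the ring back to O9.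

What sits on these atoms beyond the ring itself? C6 bears a chlorine atom. C8 bears a difluoromethyl group, whose carbon stands outside the ring. C1 and C10 bear nothing beyond their carbonyl oxygens, and they are neighbours in the ring.

Now, what has to happen? O9-C1 breaks and C1-C10 breaks, and C1 leaves the ring with O4 as `[C-:1]#[O+:4]`. C1-O4 rises to a triple bond. What becomes of the atoms left behind? O9, C8, C6 and C10 remain linked as an open chain. O9-C8 rises to a double bond, so O9 ends up as a carbonyl oxygen on C8. C6-C8 drops to a single bond. C10-C6 rises to a double bond, and C10, still bearing O2, is now the ketene carbon. That chain is the second product, `[O:2]=[C:10]=[C:6](Cl)[C:8](=[O:9])C(F)F`, with the chlorine atom still on C6 and the difluoromethyl group still on C8. Does a bond form between atoms that were apart in the reactant? No: every bond of the products joins atoms that were already neighbours. One molecule goes in and two come out.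

How far have the two breaking bonds come when the path passes its saddle point?

How far a bond has come means the share that it has made of its change in Wiberg bond order between the path's two ends; energies are electronic, at B3LYP-D3(BJ)/def2-SVP, in the gas phase, counted from the minimum at the reactant end of the path. The barrier comes to 28.0 kcal/mol, the reaction energy to +18.9 kcal/mol. The saddle point has O9-C1 at 2.16 Å (bond order 0.19) and C1-C10 at 2.07 Å (bond order 0.35). On the mean the two breaking bonds have come 70% of their way at the saddle point; the 158 steps of its class computed alike show a median of 69%, eight of ten between 65% and 74%: this step lies inside that span. Up to a reaction energy of +18.8 kcal/mol, their median, these steps make up the less uphill half, with saddle points at a median of 67%; the other half at 72%: in this class the bonds have come less far at the saddle points of the less uphill steps; this step is of the more uphill half. Three classes computed alike, in the order of their median reaction energies, each with that median and with the median of how far the bonds have come at its saddle points: a diimide reduction of an alkyne, 67 steps: -89.5 kcal/mol, 15%; a ring closure of an alpha-diazoimine to a 1,2,3-triazole, 54 steps: -22.4 kcal/mol, 20%; this step's class, 158 steps: +18.8 kcal/mol, 69%. Over the steps of this step's class the bond in O9-C1's place is the further along at the saddle point in 78 of every 100, the one in C1-C10's place in 0; in 22 the two are level or no call can be made; in this step O9-C1 is the further along. On a next step of this step's class allow for 5 points to either side of the class's median: eight of ten or more of its steps lie within that; less far the less uphill that next step is.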